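`[CH2:5]=[N+:9]=[N-:7].COC(OC)[CH:6]=[C:4](C)C`

Notes to self: one change, two cycloadditions. Diazomethane, `[CH2:5]=[N+:9]=[N-:7]`, is the partner in both: C5 is its carbon end, N9 the central nitrogen, N7 the terminal nitrogen. The alkene carbon C4 carries two methyl groups in both members, and C6 is the alkene carbon with one hydrogen and the group that varies. First member as drawn: `[CH2:5]=[N+:9]=[N-:7].COC(OC)[CH:6]=[C:4](C)C>>COC(OC)[C@H:6]1[N:7]=[N:9][CH2:5][C:4]1(C)C`. Second member as drawn: `[CH2:5]=[N+:9]=[N-:7].CC(C)O[CH:6]=[C:4](C)C>>CC(C)O[C@H:6]1[N:7]=[N:9][CH2:5][C:4]1(C)C`. In each, C5-C4 and N7-C6 form, C4-C6 and C5-N9 each drop to a single bond, and a five-membered ring closes. The change sits right on C6, an atom that gains a bond. In the dimethoxymethyl member C6 holds a saturated carbon bearing two methoxy groups; in the isopropoxy member C6 holds the oxygen of that group directly.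

The forecaster reasoned that the dimethoxymethyl group could not conjugate with the double bond, and that the alkene would stay close to an ordinary trialkylalkene. It reasoned that the isopropoxy group would be a strong donor on C6. It expected this donor to lift the empty orbital of the alkene and to push occupied density onto C4. The forecaster pictured diazomethane as a nucleophilic dipole that would attack C4 through C5. The forecaster argued that the isopropoxy member should suffer an electronic mismatch at C4. It concluded that the dimethoxymethyl member should have the lower barrier and that the gap should be clear.

What follows is electronic energy at ωB97M-V/def2-TZVP on geometries from B3LYP-D3(BJ)/def2-SVP in the gas phase, with each barrier counted from the separated molecules, wherever nothing else is named. On the order of the two barriers, the blind forecast that the dimethoxymethyl member would have the lower barrier holds: the barrier in electronic energy above the separated molecules at ωB97M-V/def2-TZVP//B3LYP-D3(BJ)/def2-SVP in the gas phase for the isopropoxy member, 21.6 kcal/mol, is higher than that for the dimethoxymethyl member, 16.9 kcal/mol. Size of the gap: the blind forecast of 4.0 kcal/mol for the gap by which the dimethoxymethyl member would lie below the other, both barriers taken in electronic energy above the separated molecules at ωB97M-V/def2-TZVP//B3LYP-D3(BJ)/def2-SVP in the gas phase, came out 0.7 kcal/mol too small, which counts as a hit. Member against member, the barrier in electronic energy above the separated molecules at ωB97M-V/def2-TZVP//B3LYP-D3(BJ)/def2-SVP in the gas phase of the isopropoxy member lies 4.7 kcal/mol above that of the dimethoxymethyl member.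

Now each transition state, with the reacting atoms in a ring of five atoms in both members. Bond orders are Wiberg bond orders in the IAO basis, at B3LYP-D3(BJ)/def2-SVP. The change sits on C6. The bond to ask about is N7-C6, then C5-C4, then how evenly the two run. The two members are about the same in the mean share of their change in bond order that the two forming bonds have made, the share of its change in bond order that C5-C4 has made, the share of its change in bond order that N7-C6 has made and the synchronicity, all at the transition state. Position on the path: the transition state is early in both members.

The step ends in the rings `COC(OC)[C@H]1N=NCC1(C)C` and `CC(C)O[C@H]1N=NCC1(C)C`. At that end, the reaction energy in electronic energy between the separate, relaxed molecules of the two sides at ωB97M-V/def2-TZVP//B3LYP-D3(BJ)/def2-SVP in the gas phase for the dimethoxymethyl member, -40.0 kcal/mol, is lower than that for the isopropoxy member, -37.4 kcal/mol. A second pair of barriers for these notes: the barrier in electronic energy above the separated molecules at B3LYP-D3(BJ)/def2-SVP in the gas phase for the dimethoxymethyl member, 13.6 kcal/mol, is lower than that for the isopropoxy member, 17.4 kcal/mol.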